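`N#CC/[CH:3]=[CH:4]\[CH2:8][O:9][CH:2]=[CH2:1]`

Bonds to track: C1-C3 forms and O9-C8 breaks. Those are the only two sigma changes when `N#CC/[CH:3]=[CH:4]\[CH2:8][O:9][CH:2]=[CH2:1]` turns into `N#CC[C@H:3]([CH2:1][CH:2]=[O:9])[CH:4]=[CH2:8]`. The rest is a reshuffle of the drawn double bonds. C2-O9 rises to a double bond and C8-C4 rises to a double bond. C1-C2 drops to a single bond and C4-C3 drops to a single bond. In the reactant, O9 links the vinyl end (C1, C2) to the allylic methylene C8, and C3 carries the methylene that holds the cyano group. In the product, C3 is a stereocentre bonded to C1, the aldehyde sits at C2, and C4 and C8 make up a terminal vinyl group.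

Note to self on the saddle point: the reacting atoms C1, C2, O9, C8, C4 and C3 form a ring of six atoms there, and its shape is boat. The geometries of the saddle point and of the minima on both sides come from B3LYP-D3(BJ)/def2-SVP in the gas phase. Every other level below is a single point on those geometries.

Convention before any energy: energies are given in electronic energy at B3LYP-D3(BJ)/def2-SVP in the gas phase, unless something else is named, and a barrier is counted from the reactant at its lowest located minimum.

Open questions for these notes. How high is the barrier at the geometry's own level? What does each of the other five levels do to that number? What does each level give for the reaction energy?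

Shifts come ahead of the absolute values, keeping the geometry's own method and swapping the basis set. In electronic energy in the gas phase, the change from B3LYP-D3(BJ)/def2-SVP to B3LYP-D3(BJ)/6-31G(d)//B3LYP-D3(BJ)/def2-SVP lowers the barrier, counted from the reactant at its lowest located minimum, by 1.6 kcal/mol. With the triple-zeta set, in electronic energy in the gas phase, the change from B3LYP-D3(BJ)/def2-SVP to B3LYP-D3(BJ)/def2-TZVP//B3LYP-D3(BJ)/def2-SVP lowers the barrier, counted from the reactant at its lowest located minimum, by 1.4 kcal/mol.

Now the two levels of the next method. In electronic energy in the gas phase, the change from B3LYP-D3(BJ)/def2-SVP to M06-2X/6-311+G(d,p)//B3LYP-D3(BJ)/def2-SVP raises the barrier, counted from the reactant at its lowest located minimum, by 7.0 kcal/mol. For its partner, in electronic energy in the gas phase, the change from B3LYP-D3(BJ)/def2-SVP to M06-2X/def2-TZVP//B3LYP-D3(BJ)/def2-SVP raises the barrier, counted from the reactant at its lowest located minimum, by 8.0 kcal/mol.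

That leaves one level. In electronic energy in the gas phase, the change from B3LYP-D3(BJ)/def2-SVP to PBE0-D3(BJ)/def2-TZVP//B3LYP-D3(BJ)/def2-SVP raises the barrier, counted from the reactant at its lowest located minimum, by 2.4 kcal/mol.

The barriers themselves, in the same order of levels: keeping the structures of the saddle point and of the minima on both sides as B3LYP-D3(BJ)/def2-SVP gave them, the barrier in electronic energy above the reactant at its lowest located minimum in the gas phase is 33.3 kcal/mol at B3LYP-D3(BJ)/def2-SVP, 31.8 kcal/mol at B3LYP-D3(BJ)/6-31G(d), 31.9 kcal/mol at B3LYP-D3(BJ)/def2-TZVP, 40.3 kcal/mol at M06-2X/6-311+G(d,p), 41.3 kcal/mol at M06-2X/def2-TZVP and 35.7 kcal/mol at PBE0-D3(BJ)/def2-TZVP.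

Reaction energies get their own paragraph, same order again. At the geometry's own level the calculation finds a reaction energy in electronic energy between the separate, relaxed molecules of the two sides at B3LYP-D3(BJ)/def2-SVP in the gas phase that comes to -19.4 kcal/mol. The single point with the other small basis set yields a reaction energy in electronic energy between the separate, relaxed molecules of the two sides at B3LYP-D3(BJ)/6-31G(d)//B3LYP-D3(BJ)/def2-SVP in the gas phase that comes to -20.3 kcal/mol. The triple-zeta single point has a reaction energy in electronic energy between the separate, relaxed molecules of the two sides at B3LYP-D3(BJ)/def2-TZVP//B3LYP-D3(BJ)/def2-SVP in the gas phase that comes to -18.6 kcal/mol. Next in line is a reaction energy in electronic energy between the separate, relaxed molecules of the two sides at M06-2X/6-311+G(d,p)//B3LYP-D3(BJ)/def2-SVP in the gas phase that comes to -18.8 kcal/mol. Its partner level comes with a reaction energy in electronic energy between the separate, relaxed molecules of the two sides at M06-2X/def2-TZVP//B3LYP-D3(BJ)/def2-SVP in the gas phase that comes to -17.1 kcal/mol. The remaining entry is a reaction energy in electronic energy between the separate, relaxed molecules of the two sides at PBE0-D3(BJ)/def2-TZVP//B3LYP-D3(BJ)/def2-SVP in the gas phase that comes to -19.3 kcal/mol.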